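In `CC[C:5]#[N+:1][N-:2]C.C1CC1[N:4]=[CH2:9]>>CC[C:5]1=[N:1][N:2](C)[CH2:9][N:4]1C1CC1`, an ethyl group sits on C5 and a methyl group on N2, while a cyclopropyl group sits on N4 and two hydrogens on C9.

The step drawn here, read from left to right, is a 1,3-dipolar cycloaddition of a nitrile imine to an imine.

What is each molecule? The nitrile imine is an open chain of C5, N1 and N2, with a triple bond between C5 and N1, a formal positive charge on N1 and a formal negative charge on N2. The imine has a double bond between N4 and C9, and C9 is its methylene end. The product carries no formal charge, and its ring of five atoms runs C5, N1, N2, C9, N4.

Which bonds are new, and which are gone? Two bonds form: C5-N4 joins the nitrile carbon to the imine nitrogen, and N2-C9 joins the methylated nitrogen to the methylene end. No bond is drawn as breaking. C5-N1, triple in the nitrile imine, is a double bond in the product, and N4-C9 drops to a single bond.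

What stands at the new bonds in the product? N4 has three single bonds, to C5, C9 and the cyclopropyl carbon. N2 has three single bonds as well, to N1, C9 and the methyl carbon.

The geometries come from B3LYP-D3(BJ)/def2-SVP and stay the same at both levels; reaction energies are differences between the separate, relaxed molecules of the two sides; the energies are electronic, in the gas phase.

This step's reaction energy reads -61.8 kcal/mol at B3LYP-D3(BJ)/def2-SVP and -67.2 kcal/mol at ωB97M-V/def2-TZVP; the shift is -5.4 kcal/mol.

Within the class, over 49 counted steps, the median shift is -3.0 kcal/mol, with eight of ten between -4.9 kcal/mol and -1.7 kcal/mol; among those counted, this step lies under that span.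

With a further step of this class in hand, take 3.0 kcal/mol off its reaction energy at B3LYP-D3(BJ)/def2-SVP to estimate the one at ωB97M-V/def2-TZVP, allowing 1.9 kcal/mol (how far the span above reaches from its median); that margin is on the change of level alone.

On this step: -61.8 kcal/mol less 3.0 kcal/mol gives -64.8 kcal/mol; the value computed at ωB97M-V/def2-TZVP is -67.2 kcal/mol, 2.4 kcal/mol away, outside the margin.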